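`c1ccc([C:5]#[N+:6][S-:8])cc1.CC[C:1](C)=[CH2:2]`

C5 carries a phenyl ring and a triple bond to N6, and N6 in turn carries S8, with a positive charge drawn on N6 and a negative charge on S8. In the other partner, C1 bears a methyl and an ethyl group, and C2 is a terminal methylene end. The step is drawn as `c1ccc([C:5]#[N+:6][S-:8])cc1.CC[C:1](C)=[CH2:2]>>CC[C@@:1]1(C)[S:8][N:6]=[C:5](c2ccccc2)[CH2:2]1`.

The step drawn here, read from left to right, is a 1,3-dipolar cycloaddition of a nitrile sulfide to an alkene.

The product carries a five-membered ring. C5-C2 and S8-C1 form, and C2-C1 drops to a single bond.

The forecaster reasoned that nitrile sulfides were comparatively reactive dipoles. It reasoned that the gap between their frontier orbitals and those of a simple alkene would be small. It expected the alkyl groups on C1 to help by raising the occupied frontier orbital of the alkene. It also expected the methyl and ethyl groups to impede the forming S8-C1 bond slightly. On the energy of the whole step, the forecaster reasoned that one carbon-carbon pi bond and the formal triple-bond character of the dipole would be traded for two new sigma bonds and a carbon-nitrogen double bond. It argued that a nitrile sulfide was intrinsically high in energy, and it argued that consuming one should be strongly favourable. It thought that the new carbon-sulfur bond would be weaker than a carbon-oxygen or carbon-carbon bond.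

For the energies that come next, unless the sentence names something else, read every energy as electronic energy at ωB97M-V/def2-TZVP on geometries from B3LYP-D3(BJ)/def2-SVP in the gas phase and every barrier as measured from the separated molecules. The calculation gives an 11.2 kcal/mol barrier above the separated molecules, in electronic energy at ωB97M-V/def2-TZVP//B3LYP-D3(BJ)/def2-SVP in the gas phase. The blind forecast of 14.0 kcal/mol for the barrier in electronic energy above the separated molecules at ωB97M-V/def2-TZVP//B3LYP-D3(BJ)/def2-SVP in the gas phase proved 2.8 kcal/mol too high.

The two partners also form a complex, a minimum that offers a second starting point. Counting from there, the saddle point stands at a 16.7 kcal/mol barrier above the complex of the two partners, in electronic energy at ωB97M-V/def2-TZVP//B3LYP-D3(BJ)/def2-SVP in the gas phase. Counted from the complex of the two partners the barrier in electronic energy at B3LYP-D3(BJ)/def2-SVP in the gas phase is 7.4 kcal/mol higher than counted from the separated molecules. Keep basis-set superposition in mind: with a double-zeta basis, partners that sit close use each other's basis functions, so the complex and the saddle point both come out a few kcal/mol too low relative to the separated molecules.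

Now the level of theory, with the geometries held fixed. Side by side, the barrier in electronic energy above the separated molecules in the gas phase, always with the saddle point and the minima on both sides as optimised at B3LYP-D3(BJ)/def2-SVP, comes to 6.0 kcal/mol at B3LYP-D3(BJ)/def2-SVP, 8.9 kcal/mol at B3LYP-D3(BJ)/def2-TZVP, 5.8 kcal/mol at PBE0-D3(BJ)/def2-SVP, 10.0 kcal/mol at ωB97X-D/def2-SVP and 11.2 kcal/mol at ωB97M-V/def2-TZVP. Against the level of the geometries, from B3LYP-D3(BJ)/def2-SVP to B3LYP-D3(BJ)/def2-TZVP//B3LYP-D3(BJ)/def2-SVP the barrier, counted from the separated molecules, rises by 2.9 kcal/mol; both barriers are in electronic energy in the gas phase. In a second comparison, from B3LYP-D3(BJ)/def2-SVP to PBE0-D3(BJ)/def2-SVP//B3LYP-D3(BJ)/def2-SVP the barrier, counted from the separated molecules, moves by 0.2 kcal/mol: the two values count as about the same; both barriers are in electronic energy in the gas phase. In a third, from B3LYP-D3(BJ)/def2-SVP to ωB97X-D/def2-SVP//B3LYP-D3(BJ)/def2-SVP the barrier, counted from the separated molecules, rises by 4.0 kcal/mol; both barriers are in electronic energy in the gas phase.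

The step closes with a reaction energy that comes to -45.4 kcal/mol between the minima at the two ends of the path, in electronic energy at ωB97M-V/def2-TZVP//B3LYP-D3(BJ)/def2-SVP in the gas phase. The same path carries a reaction energy that comes to -36.2 kcal/mol between the minima at the two ends of the path, in electronic energy at B3LYP-D3(BJ)/def2-SVP in the gas phase. The two sides also show a reaction energy that comes to -51.8 kcal/mol between the separate, relaxed molecules of the two sides, in electronic energy at ωB97M-V/def2-TZVP//B3LYP-D3(BJ)/def2-SVP in the gas phase. The blind forecast of -46.0 kcal/mol for the reaction energy in electronic energy between the separate, relaxed molecules of the two sides at ωB97M-V/def2-TZVP//B3LYP-D3(BJ)/def2-SVP in the gas phase proved 5.8 kcal/mol too high.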